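`N#CC[C:7]1=[CH:4][CH:5]=[CH:3][CH2:8][S:2]1>>N#CC[C:7](/[CH:4]=[CH:5]\[CH:3]=[CH2:8])=[S:2]`

`COC(=O)[C:7]1=[CH:4][CH:5]=[CH:3][CH2:8][S:2]1>>COC(=O)[C:7](/[CH:4]=[CH:5]\[CH:3]=[CH2:8])=[S:2]`

The two reactions drawn here belong to one class: read from left to right, each is a six-electron ring opening of a 2H-thiopyran, in which the bond from sulfur to the saturated ring carbon breaks, to an open-chain thiocarbonyl compound with a cis middle double bond.

What stays the same in both reactions is the ring and everything that happens to it. Each reactant is a six-membered ring of five carbons and one sulfur, with two conjugated double bonds and one saturated ring carbon. Going round from sulfur, the ring reads S2, C7, C4, C5, C3, C8, and back to S2. C7 and C4 share one double bond, C5 and C3 share the other, and C8 is the methylene bonded to sulfur. In the cyanomethyl member and the methoxycarbonyl member alike, S2-C8 breaks, and that opens the ring. S2-C7 rises to a double bond, C8-C3 rises to a double bond, and C5-C4 rises to a double bond. C3-C5 drops to a single bond, and C4-C7 drops to a single bond.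

The one change is the group on C7. In the cyanomethyl member, C7 carries a methylene bearing a cyano group; in the methoxycarbonyl member, it carries a methyl ester joined through its carbonyl carbon. Either group therefore sits directly on a reacting atom, one bond from S2, the sulfur that loses C8. Each product is an open chain with the terminal methylene C8 at one end and the thiocarbonyl carbon C7, still carrying its group, at the other.

Each structure is the one optimised at B3LYP-D3(BJ)/def2-SVP, whatever the level of its energy; at 1.0 kcal/mol or less a gap counts as too close to call; all barriers here are electronic energies in the gas phase; both members' barriers are counted from the reactant at its lowest located minimum.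

The cyanomethyl member comes to a barrier of 33.2 kcal/mol at M06-2X/def2-TZVP, the methoxycarbonyl member to one of 34.7 kcal/mol: the cyanomethyl member has the lower one, by 1.5 kcal/mol.

At ωB97M-V/def2-TZVP, the cyanomethyl member has a barrier of 33.9 kcal/mol and the methoxycarbonyl member one of 35.8 kcal/mol: the two lie 1.9 kcal/mol apart, and the cyanomethyl member has the lower barrier.

With the change of level the cyanomethyl member's barrier moves by +0.7 kcal/mol and the methoxycarbonyl member's by +1.1 kcal/mol; taken as the methoxycarbonyl member's barrier less the cyanomethyl member's, the gap is +1.5 kcal/mol at M06-2X/def2-TZVP and +1.9 kcal/mol at ωB97M-V/def2-TZVP, a move of 0.4 kcal/mol.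

Across 263 counted pairs of 242 reactions in this class, a gap moves by 0.2 kcal/mol in the median where a barrier moves by 1.2 kcal/mol (sizes alone), and by 0.4 kcal/mol or less in eight pairs of ten; where the gap is called at M06-2X/def2-TZVP, in 154 pairs, the order holds at ωB97M-V/def2-TZVP in 148, turns in none and is too close to call in 6; this pair is among those counted.

Turning to a further pair of the class, the gap at ωB97M-V/def2-TZVP is usually found within 0.4 kcal/mol of the gap at M06-2X/def2-TZVP; a barrier by itself moves by 1.2 kcal/mol in the median, at least twice as far as a gap (0.2 kcal/mol); what is counted is how the change of level carries through a pair, not the error of either level.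

This pair's gap moves by 0.4 kcal/mol, within the 0.4 kcal/mol that eight of ten keep; the cyanomethyl member has the lower barrier at M06-2X/def2-TZVP and at ωB97M-V/def2-TZVP alike: the order holds.

How often such an estimate holds was counted on some computed cases of the class; for further cases it may hold less often.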